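At the reactant end stand two separate molecules, `[CH2:6]=[N+:4]=[N-:3]` and `CC(=O)N(C)[C:9](C)=[CH2:2]`. The first is a chain of three atoms: the methylene carbon C6, the central nitrogen N4 with its formal positive charge, and the terminal nitrogen N3 with its formal negative charge. The second holds a carbon-carbon double bond between the methylene end C2 and C9, and C9 carries a methyl group as well as the nitrogen of the amide group.

The product is `CC(=O)N(C)[C@@:9]1(C)[N:3]=[N:4][CH2:6][CH2:2]1`. Reading it against the two partners shows what has to happen. C6-C2 forms and N3-C9 forms, so a ring closes. C6-N4 drops to a single bond, and C2-C9 drops to a single bond. At the transition state the reacting atoms form a ring of five atoms: C6, N4, N3, C9 and C2.

What remains open cannot be read off the drawings. Does the ring close in one go, or is there a halt on the way? Where on the path does the transition state lie, and how high is it? How do the two new bonds stand at given points of the path?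

On the shape of the path, the path runs in one stage.

Before any height is given, the convention needs saying: unless something else is named, an energy here is an electronic energy at B3LYP-D3(BJ)/def2-SVP in the gas phase, and a barrier is counted from the complex of the two partners. The words on bonding need one as well: the bond orders are of Wiberg's kind, in the IAO basis.

Where is the top? According to the calculation, the transition state lies at 35% of the stretch of the path in which the bonds change, and judged by how far the bond changes have come, the transition state is early.

How high is it? The climb comes out as a 19.4 kcal/mol barrier in electronic energy above the complex of the two partners at B3LYP-D3(BJ)/def2-SVP in the gas phase. A second treatment on the same geometries gives a 21.0 kcal/mol barrier in electronic energy above the complex of the two partners at ωB97M-V/def2-TZVP//B3LYP-D3(BJ)/def2-SVP in the gas phase.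

Beyond the top, the things to look at are the two contacts that close the ring, the one at the methylene end C2 and the one at the substituted carbon C9. What are their lengths and bond orders there? In the computed path, 48% into the stretch of the path in which the bonds change, the electronic energy at B3LYP-D3(BJ)/def2-SVP in the gas phase stands at 15.5 kcal/mol above the complex of the two partners; C6-C2 is 1.99 Å long (bond order 0.63), N3-C9 is 2.27 Å long (0.41).

When does each new bond pass the middle of its own change? For the carbon-carbon contact, C6-C2 reaches half of its change at 41% of the stretch of the path in which the bonds change. For the nitrogen-carbon contact, N3-C9 reaches half of its change at 53% of that stretch.

The last thing to look at is the product end of the stretch, where the ring of the product is the reference for both contacts. How long are they there, and where does the energy stand? The computed path has this: 96% into the stretch of the path in which the bonds change, the electronic energy at B3LYP-D3(BJ)/def2-SVP in the gas phase stands at 19.6 kcal/mol below the complex of the two partners; C6-C2 is 1.55 Å long (bond order 0.99), N3-C9 is 1.72 Å long (0.81).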